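`N#CC[C@@H:9]1[CH2:10][C@H:6]2[CH:5]=[CH:3][C@@H:11]1[CH:1]=[CH:8]2>>N#CC[CH:9]=[CH2:10].[cH:6]1[cH:5][cH:3][cH:11][cH:1][cH:8]1`

`FC(F)(F)O[C@H:9]1[CH2:10][C@H:6]2[CH:5]=[CH:3][C@@H:11]1[CH:1]=[CH:8]2>>FC(F)(F)O[CH:9]=[CH2:10].[cH:6]1[cH:5][cH:3][cH:11][cH:1][cH:8]1`

Taken from left to right as drawn, each of the two reactions is a retro-Diels-Alder loss of an alkene from a bicyclooctadiene to an arene.

The cyanomethyl member and the trifluoromethoxy member both have on the left-hand side one bicyclic molecule whose six-membered ring bears two double bonds, and both have on the right-hand side two molecules, benzene and a substituted alkene. On the left-hand side, C5-C3 and C1-C8 are the double bonds of that ring, and C10 and C9 form a two-carbon bridge between C6 and C11. On the right-hand side, C6, C5, C3, C11, C1 and C8 make up benzene, and C9 and C10 make up the alkene. In both reactions C6-C10 and C11-C9 break. C9-C10 rises to a double bond. C6-C5, C6-C8, C3-C11 and C11-C1, drawn single on the left-hand side, are ring bonds of benzene on the right-hand side, as are C5-C3 and C1-C8.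

One group is changed. The cyanomethyl member has a cyanomethyl group on C9, attached through its methylene carbon, and the trifluoromethoxy member has a trifluoromethoxy group on C9, attached through its oxygen. On both sides the group stands on C9, an atom whose bonds change: in the bridge on the left-hand side, and at the substituted end of the alkene on the right-hand side.

Which member has the lower, that is the more negative, reaction energy is said only for differences above 1.0 kcal/mol; reactants and products keep the structures optimised at B3LYP-D3(BJ)/def2-SVP, at whichever level their energy is computed; one definition serves both members: right-hand side less left-hand side, taken between the separate, relaxed molecules of the two sides; the reaction energies compared are electronic ones, for the gas phase.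

Taken at B3LYP/def2-SVP, the reaction energy is -12.8 kcal/mol in the cyanomethyl member's case and -11.6 kcal/mol in the trifluoromethoxy member's: a difference of 1.2 kcal/mol, and the cyanomethyl member lies lower.

At B3LYP-D3(BJ)/def2-SVP the reaction energy of the cyanomethyl member is -3.9 kcal/mol and that of the trifluoromethoxy member -3.2 kcal/mol: a difference of 0.7 kcal/mol, too close to call.

On paper, the trifluoromethoxy member's reaction forwards and the cyanomethyl member's backwards add up to an exchange, whose energy is the trifluoromethoxy member's reaction energy less the cyanomethyl member's.

From B3LYP/def2-SVP to B3LYP-D3(BJ)/def2-SVP, +8.9 kcal/mol is the shift of the cyanomethyl member's reaction energy and +8.4 kcal/mol that of the trifluoromethoxy member's: the difference goes from +1.2 kcal/mol to +0.7 kcal/mol, a change of 0.5 kcal/mol.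

Within the class (130 counted pairs from 110 reactions), the median sizes are 8.3 kcal/mol for the shift of a reaction energy and 0.2 kcal/mol for the change of a difference; in eight pairs out of ten the change stays at 1.0 kcal/mol or less; 65 pairs can be ranked at B3LYP/def2-SVP, and at B3LYP-D3(BJ)/def2-SVP the ranking is unchanged in 61, reversed in none and lost, as too close, in 4; this pair was itself counted for the class.

For one more pair from the class, carry the difference at B3LYP/def2-SVP over unchanged; eight times out of ten the difference at B3LYP-D3(BJ)/def2-SVP lies within 1.0 kcal/mol of that; in 61 of the 65 ranked pairs the lower member stays the same; for a single reaction energy the median shift is 8.3 kcal/mol: at least twice a difference's 0.2 kcal/mol; the 1.0 kcal/mol reflects how the differences scatter, not how accurate either level is.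

For this pair the rule is off by 0.5 kcal/mol, a miss within the 1.0 kcal/mol that covers eight pairs in ten; and a ranking is possible at B3LYP/def2-SVP (the cyanomethyl member lower) but not at B3LYP-D3(BJ)/def2-SVP.

How often such an estimate holds was counted on some computed cases of the class; for further cases it may hold less often.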